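Read from the drawing `C[C@H](OC(C)(C)C)[CH:6]=[O+:3][BH3-:8]>>C[C@H](OC(C)(C)C)[CH2:6][O:3][BH2:8]`, the carbon C6 carries one hydrogen of its own and is bonded to a stereocentre, and that stereocentre bears a hydrogen, a methyl group and a tert-butoxy group. The oxygen O3 is bonded to C6 on one side and to the boron B8 on the other. B8 carries three hydrogens, and H8 is one of them.

The step drawn here, read from left to right, is a hydride shift from boron to carbon in the Lewis adduct of a borane and a carbonyl compound.

What are the two molecules? On the left stands the reactant `[BH3-:8][O+:3]=[CH:6][C@H](C)OC(C)(C)C`. Its carbonyl part is an aldehyde, with C6 joined to O3 by a double bond. O3 carries a formal positive charge and B8 a formal negative one. On the right stands the product `[BH2:8][O:3][CH2:6][C@H](C)OC(C)(C)C`, which carries no formal charges. In it C6 has two hydrogens and a single bond to O3, and B8 keeps two hydrogens.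

Which bonds change between the two drawings? One bond forms, H8-C6, and one breaks, B8-H8. C6-O3 drops to a single bond. B8-O3 is drawn as a single bond on both sides, and O3 stays joined to both C6 and B8 throughout the drawing.

What path does the hydrogen take among these atoms? B8 and C6 are both neighbours of O3, and the two are drawn with no bond between them. H8 therefore leaves one neighbour of O3 and ends on the other. The atom that receives it, C6, is the carbon that held the double bond to O3, and it ends as a methylene carbon.

What happens to the groups around the reacting atoms? The stereocentre next to C6 is drawn with the same configuration on both sides, and none of its bonds is drawn as forming or breaking. Its methyl group and its tert-butoxy group stand in the same places in the adduct and in the product. The two hydrogens on B8 that stay behind and the hydrogen that C6 carries from the outset also keep their places.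

Energies are electronic, at B3LYP-D3(BJ)/def2-SVP in the gas phase, counted from the minimum at the reactant end of the path; how far a bond has come means the share made of its change in Wiberg bond order between the path's two ends.

15.3 kcal/mol is the barrier, -38.5 kcal/mol the reaction energy.

At the saddle point H8-C6 measures 2.06 Å (bond order 0.07) and B8-H8 measures 1.24 Å (bond order 0.86).

10%: so far, on the mean, the two forming and breaking bonds have come at the saddle point; over 238 steps of the class, computed alike, the median is 9%, and the middle eight tenths run from 5% to 13%: this step lies inside that span.

Halved at the median of their reaction energies, -37.7 kcal/mol, these steps show a median of 11% at the saddle points of the more downhill half and of 8% in the other half: 3 points apart, the more downhill half the further along, but step by step the tie is weak (a correlation of -0.25 between reaction energy and progress; short of -0.50): in this class the two halves do not part clearly; this step is of the more downhill half.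

Its class beside two others computed alike, in the order of their median reaction energies; each gives that median and the median of how far the bonds have come at the saddle points: this step's own class, 238 steps: -37.7 kcal/mol, 9%; 221 steps of the kind a [3,3]-sigmatropic rearrangement of an allylic imidate to an amide (the Overman type): -20.4 kcal/mol, 44%; 78 steps of the kind a selenoxide syn elimination: -6.5 kcal/mol, 46%.

In this step's class the bonds have come within 4 points of the class's median in eight of ten or more of the steps: so much to allow for on a next step of the class.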